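Question: by which four paths can the diene `C=C/C=C\C` and the aldehyde `O=CC(F)F` close a six-membered ring, and how high is each barrier?

In the labelled diene `C/[CH:4]=[CH:7]\[CH:6]=[CH2:8]` a methyl group sits on C4, and C8 is a methylene end. In the labelled aldehyde `FC(F)[CH:3]=[O:2]` the difluoromethyl group sits on C3, which is double-bonded to O2, and O2 carries no further group. The fork lies in which end of the diene meets which end of the carbonyl group. In the meta pair, `C/[CH:4]=[CH:7]\[CH:6]=[CH2:8].FC(F)[CH:3]=[O:2]>>C[C@H:4]1[CH:7]=[CH:6][CH2:8][C@@H:3](C(F)F)[O:2]1`, C8-C3 and C4-O2 form. In the ortho pair, `C/[CH:4]=[CH:7]\[CH:6]=[CH2:8].FC(F)[CH:3]=[O:2]>>C[C@@H:4]1[CH:7]=[CH:6][CH2:8][O:2][C@H:3]1C(F)F`, C4-C3 and C8-O2 form. In all four, C3-O2 drops to a single bond, C4-C7 drops to a single bond, C6-C8 drops to a single bond and C6-C7 rises to a double bond. Within each pair the paths go by the names endo and exo, with the difluoromethyl group as the reference group.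

The forecaster reasoned that the alkyl group on C4 would make C8 the more nucleophilic end of the diene and C3 the electrophilic end of the aldehyde. The forecaster judged that the meta paths would join these two ends and would bring the small oxygen O2 up to C4 with its methyl group. Both ortho paths were expected to lie above both meta paths, since C3 with its difluoromethyl group would have to bond to C4 beside the methyl group. Within each pair the forecaster expected exo below endo, in the mistaken belief that the endo arrangement would bring the difluoromethyl group into the space of the methyl group; with the inward-pointing methyl group of this Z diene, it is the exo arrangement that puts these groups on the same side.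

The setting, unless another is named: electronic energy, ωB97M-V/def2-TZVP//B3LYP-D3(BJ)/def2-SVP, the gas phase, with a barrier measured from the separated molecules. On the sequence of the four paths, the blind forecast that the barriers would rise in the order the exo meta path, the endo meta path, the exo ortho path and the endo ortho path does not hold: in rising order of the barrier in electronic energy above the separated molecules at ωB97M-V/def2-TZVP//B3LYP-D3(BJ)/def2-SVP in the gas phase: the exo meta path, 22.1 kcal/mol, and the endo meta path, 22.2 kcal/mol, and the endo ortho path, 23.0 kcal/mol, about the same; the exo ortho path, 25.7 kcal/mol.

At each transition state the reacting atoms form a ring of six atoms. Bond orders are Wiberg bond orders in the IAO basis, at B3LYP-D3(BJ)/def2-SVP.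

The exo meta path comes to its saddle point with 2.06 Å for C8-C3 and 2.13 Å for C4-O2 at the transition state of the exo meta path, and it shows a synchronicity of 0.80 at the transition state of the exo meta path. The two forming bonds have made 37% of their change in bond order on average at the transition state of the exo meta path, and the transition state of the exo meta path is early.

The endo ortho path has 2.02 Å for C4-C3 and 2.09 Å for C8-O2 at the transition state of the endo ortho path, along with a synchronicity of 0.84 at the transition state of the endo ortho path. The two forming bonds have made 41% of their change in bond order on average at the transition state of the endo ortho path; the transition state of the endo ortho path is central.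

For the exo ortho path the calculation finds 2.06 Å for C4-C3 and 2.08 Å for C8-O2 at the transition state of the exo ortho path, beside a synchronicity of 0.86 at the transition state of the exo ortho path. Here the two forming bonds have made 40% of their change in bond order on average at the transition state of the exo ortho path, and the transition state of the exo ortho path is central.

The endo meta path has 2.05 Å for C8-C3 and 2.13 Å for C4-O2 at the transition state of the endo meta path, with a synchronicity of 0.80 at the transition state of the endo meta path. At this saddle point the two forming bonds have made 38% of their change in bond order on average at the transition state of the endo meta path, and the transition state of the endo meta path is early.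

Now the barriers side by side. The computed values span a range of 3.6 kcal/mol between the lowest and the highest value of the barrier in electronic energy above the separated molecules at ωB97M-V/def2-TZVP//B3LYP-D3(BJ)/def2-SVP in the gas phase in the series. For the two meta paths, the barrier in electronic energy above the separated molecules at ωB97M-V/def2-TZVP//B3LYP-D3(BJ)/def2-SVP in the gas phase of the exo meta path and that of the endo meta path lie 0.1 kcal/mol apart, which counts as about the same. The exo meta path and the endo meta path lie too close to name a winner. Across the fork to the ortho pair, the barrier in electronic energy above the separated molecules at ωB97M-V/def2-TZVP//B3LYP-D3(BJ)/def2-SVP in the gas phase of the exo meta path and that of the endo ortho path lie 0.9 kcal/mol apart, which counts as about the same. The remaining pairing gives this: the barrier in electronic energy above the separated molecules at ωB97M-V/def2-TZVP//B3LYP-D3(BJ)/def2-SVP in the gas phase of the exo meta path lies 3.6 kcal/mol below that of the exo ortho path.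

For the products of the four paths, in rising order of the reaction energy in electronic energy between the separate, relaxed molecules of the two sides at ωB97M-V/def2-TZVP//B3LYP-D3(BJ)/def2-SVP in the gas phase: the exo meta path, -36.5 kcal/mol, and the endo meta path, -35.5 kcal/mol, about the same; the exo ortho path, -33.5 kcal/mol, and the endo ortho path, -33.1 kcal/mol, about the same.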